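What do the drawn structures settle, and what do they leave to the calculation? The reactant `CO[C:2]1=[N:5][C:1](C)(C)[NH:6]1` is a ring of four atoms. C1 bears two methyl groups and is bonded to both nitrogens, N5 and N6. C2 bears a methoxy group, is drawn with a double bond to N5 and a single bond to N6, and N6 carries a hydrogen. The product `[H]/[N:6]=[C:2](\OC)[N:5]=[C:1](C)C` is an open chain. In it N6 still has its hydrogen and is now drawn with a double bond to C2. N5 is singly bonded to C2 and doubly bonded to C1, which keeps its two methyl groups.

So the bookkeeping is plain. C1-N6 breaks, and that opens the ring. C1-N5 rises to a double bond. C2-N5 drops to a single bond. N6-C2 rises to a double bond. No atom leaves and no hydrogen moves; the whole reaction is `CO[C:2]1=[N:5][C:1](C)(C)[NH:6]1>>[H]/[N:6]=[C:2](\OC)[N:5]=[C:1](C)C`. At the saddle point the reacting atoms form a ring of four atoms.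

The drawing is silent on several things. How long is C1-N6 at a given place on the path, and what bond order does it keep there? Where on the path does the transition state lie? Do the four bonds change in a single sweep or in separate phases? How high is the barrier?

Two conventions have to be fixed, or the numbers mean nothing. One is that by bond order is meant the Wiberg bond order in the IAO basis. The other is that energies are given in electronic energy at B3LYP-D3(BJ)/def2-SVP in the gas phase, unless something else is named, and a barrier is counted from the minimum at the reactant end of the path.

Start near the reactant end and look at the one bond that has to go, the link between the dimethyl carbon and the nitrogen that carries hydrogen. In the calculation, at 27% of the stretch of the path in which the bonds change the electronic energy at B3LYP-D3(BJ)/def2-SVP in the gas phase is 16.1 kcal/mol above the minimum at the reactant end of the path, with C1-N6 at 1.84 Å (bond order 0.71).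

What must be known next is where this bond passes the middle of its change, and where the top of the path stands. For the bond, C1-N6 reaches half of its change at 49% of the stretch of the path in which the bonds change. For the summit, the transition state comes at 58% of that stretch. As a verdict on its position, judged by how far the bond changes have come, the transition state is late.

And the question of phases? The computed bond orders say that along the path the bonds change in one stage.

Now the height. The climb comes out as a 22.9 kcal/mol barrier in electronic energy above the minimum at the reactant end of the path at B3LYP-D3(BJ)/def2-SVP in the gas phase. How does a second method, applied to the same geometries, see it? It returns a 25.6 kcal/mol barrier in electronic energy above the minimum at the reactant end of the path at ωB97M-V/def2-TZVP//B3LYP-D3(BJ)/def2-SVP in the gas phase.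

What remains is the product side of the summit. The thing to look at there is again the distance between C1 and N6, and what is left of the bond order between them. Close to the end of the stretch, at 95% of the stretch of the path in which the bonds change the electronic energy at B3LYP-D3(BJ)/def2-SVP in the gas phase is 17.2 kcal/mol above the minimum at the reactant end of the path, with C1-N6 at 2.37 Å (bond order 0.12).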